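`C=[CH2:4].[H]/N=[C:1](/C)[OH:5]`

Notes for later. The ring of atoms in which the bonds change, at the saddle point of this reaction, holds four atoms, C1, O5, H4 and C4: `C=[CH2:4].[H]/N=[C:1](/C)[OH:5]>>[H]/N=[C:1](/C)[CH:4]=C.[OH2:5]`. The class of this step gathers steps that start from two molecules, drawn from a public data set and recomputed at one level, in each of which, as here, a carbon-carbon bond forms, a hydrogen-oxygen bond forms, a carbon-hydrogen bond breaks and a carbon-oxygen bond breaks. Of a structure only the changing bonds, and which of them have an atom in common, decide on membership; 10 non-hydrogen atoms is the largest member's size.

One reactant is ethylene: two carbons joined by a double bond, each carrying two hydrogens. C4 is one of those carbons, and H4 is one of the two hydrogens on it. Beyond H4, C4 holds a second hydrogen and the double bond to the methylene carbon, and nothing else sits there. The other reactant is built around C1, which carries a methyl group, a double bond to a nitrogen with one hydrogen on it, and the hydroxyl oxygen O5. O5 has one hydrogen of its own and no other neighbour. Neither molecule has a formal charge as drawn. In the reactants C1 and C4 lie in separate molecules, and H4 and O5 do too. Four bonds change: C1-O5 breaks, C4-H4 breaks, C1-C4 forms between the two molecules, and O5-H4 forms on the oxygen. The new C1-C4 bond puts a vinyl group on C1 where O5 stood, and C4 now bears C1 where H4 stood. O5 now bears the former H4 beside its own hydrogen: a water molecule.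

The two barriers are taken from the separated molecules; one level serves throughout, B3LYP-D3(BJ)/def2-SVP, for geometries and harmonic frequencies too; free energies are for ideal gases at 1 atm each, 298.15 K; in this class two molecules meet at the saddle point. From electronic to Gibbs free energy a barrier adds three changes: zero-point energy, thermal enthalpy, and entropy times minus the temperature. This step's barrier goes from 75.7 kcal/mol in electronic energy to 83.3 kcal/mol in free energy: by +7.6 kcal/mol. Two molecules become one unit at the saddle point, so free motion turns into vibration: the entropy term alone comes to +11.2 kcal/mol. The class is counted over 71 steps: their median correction is +8.2 kcal/mol, and four in five of them fall between +6.4 kcal/mol and +9.4 kcal/mol; the step told here lies inside that range. On a further step of the class add 8.2 kcal/mol to the electronic barrier and keep a margin of 1.8 kcal/mol: that held in at least four of five counted steps. The rule's answer for this step is 83.9 kcal/mol, the calculated barrier 83.3 kcal/mol; they part by 0.6 kcal/mol: inside the margin.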